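`O=[c:8]1[o:5][n:7][c:4](-[c:9]2ccccn2)[o:1]1>>O=[C:8]=[O:5].c1cc[c:9]([N:7]=[C:4]=[O:1])nc1`

`O=[c:8]1[o:5][n:7][c:4](-[c:9]2ccco2)[o:1]1>>O=[C:8]=[O:5].c1co[c:9]([N:7]=[C:4]=[O:1])c1`

Taken from left to right as drawn, the one reaction is a loss of carbon dioxide from a dioxazolone to an isocyanate (the Lossen type) and so is the other.

The one change between the two structures is the ring group: a 2-pyridyl group in the 2-pyridyl member, a 2-furyl group in the 2-furyl member. The 2-pyridyl group is a six-membered ring with one nitrogen in it, the 2-furyl group a five-membered ring with one oxygen in it. On the left-hand side of each reaction stands one molecule, whose ring is closed by C8, O5, N7, C4 and O1, with a carbonyl oxygen on C8. On the right-hand side stand two molecules: carbon dioxide, which takes C8 and O5, and an isocyanate, which takes N7, C4 and O1 along with the ring group. In both members the same bonds change. C9-C4, N7-O5 and C8-O1 break. C9-N7 forms. C8-O5 rises to a double bond, and C4-O1 rises to a double bond as well. The ring group is attached through C9, an atom whose bonds change: it stands on C4 on the left-hand side and on N7 on the right-hand side. The ring nitrogen of the 2-pyridyl member and the ring oxygen of the 2-furyl member each sit next to C9.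

Two reaction energies within 1.0 kcal/mol of each other are too close to call; otherwise the more negative one is named as the lower; the reaction energies compared are electronic ones, for the gas phase; a reaction energy is, for both members, the difference between the separate, relaxed molecules of the two sides, left-hand side subtracted from right-hand side; reactants and products keep the structures optimised at B3LYP-D3(BJ)/def2-SVP, at whichever level their energy is computed. The reaction energies at B3LYP-D3(BJ)/def2-SVP are -47.1 kcal/mol (the 2-pyridyl member) and -43.0 kcal/mol (the 2-furyl member), so that the 2-pyridyl member lies 4.1 kcal/mol lower. For the reaction energy at ωB97M-V/def2-TZVP the calculation returns -44.5 kcal/mol for the 2-pyridyl member and -40.2 kcal/mol for the 2-furyl member: a difference of 4.3 kcal/mol, and the 2-pyridyl member lies lower. On paper, the 2-furyl member's reaction forwards and the 2-pyridyl member's backwards add up to an exchange, whose energy is the 2-furyl member's reaction energy less the 2-pyridyl member's. On going from B3LYP-D3(BJ)/def2-SVP to ωB97M-V/def2-TZVP the reaction energy of the 2-pyridyl member shifts by +2.6 kcal/mol, the one of the 2-furyl member by +2.8 kcal/mol; the difference reads +4.1 kcal/mol at B3LYP-D3(BJ)/def2-SVP and +4.3 kcal/mol at ωB97M-V/def2-TZVP and so changes by 0.2 kcal/mol. Within the class (269 counted pairs from 190 reactions), a reaction energy shifts by 3.2 kcal/mol in the median, a difference by 0.2 kcal/mol (sizes only); eight in ten differences change by 0.4 kcal/mol at most; of 104 pairs with a lower member at B3LYP-D3(BJ)/def2-SVP, that member is still the lower at ωB97M-V/def2-TZVP in 98, the other one in none, and the call is too close in 6; this pair is part of that count. On a further pair from this class, the difference at B3LYP-D3(BJ)/def2-SVP is kept as the estimate at ωB97M-V/def2-TZVP, with 0.4 kcal/mol either way covering eight cases out of ten; the ranking is kept in 98 of 104 ranked pairs; one reaction energy alone shifts by 3.2 kcal/mol in the median, at least double the 0.2 kcal/mol of a difference; agreement between the two settings is counted; the accuracy of either level is a separate matter. For this pair the rule is off by 0.2 kcal/mol, a miss within the 0.4 kcal/mol that covers eight pairs in ten; at B3LYP-D3(BJ)/def2-SVP as at ωB97M-V/def2-TZVP, the lower reaction energy belongs to the 2-pyridyl member.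

How often such an estimate holds was counted on some computed cases of the class; for further cases it may hold less often.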